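`c1c2c(cc([C@@H]([C@@](CCN(C)C)(c3c[n:1]cc(c3)C)O)c3cccc(F)c3)c(OC)n2)cc(c1)Br.[CH3:6][Br:2]`

Two bonds are on our board, N1-C6 and C6-Br2, and this is the step as we draw it: `c1c2c(cc([C@@H]([C@@](CCN(C)C)(c3c[n:1]cc(c3)C)O)c3cccc(F)c3)c(OC)n2)cc(c1)Br.[CH3:6][Br:2]>>C(N(C)C)C[C@](c1cc(C)c[n+:1]([CH3:6])c1)(O)[C@H](c1c(nc2c(c1)cc(Br)cc2)OC)c1cc(ccc1)F.[Br-:2]`. N1-C6 forms and C6-Br2 breaks. As drawn, the step is a substitution of halide by the ring nitrogen of a pyridine-type heteroarene. Let us call the large molecule the substrate and the small one the bromomethane.

Now we read what stands around the reacting atoms. N1 belongs to a six-membered ring and carries no hydrogen. Each ring carbon beside it bears one hydrogen. The ring's methyl group and its bond to the carbinol carbon stand on the next ring carbons out, one on each side. That carbinol carbon holds a hydroxyl group and a chain that ends in a dimethylamino group. The substrate thus has two other nitrogens, one in the fused ring system and one in that chain, but the step as drawn involves N1 alone. C6 carries three hydrogens and Br2. In the products, N1 has a formal positive charge and Br2 is a bromide ion.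

So we have some questions. What do the two bonds look like at the transition state? How are the three reacting atoms arranged there? Which partner gives electrons? And how high does the barrier lie?

Let us set the pictures side by side. The calculation returns a C6-Br2 length of 1.94 Å at the path's reactant end, and on the other side an N1-C6 distance of 1.47 Å at the end of the path. Between those two pictures stands the saddle point, and it shows 1.92 Å for N1-C6 and 2.49 Å for C6-Br2 at the saddle. For the arrangement of the three atoms, the optimised structure shows N1-C6-Br2 at 177° in the transition structure.

How much bonding does each of the two bonds show in that structure? Wiberg bond orders and charges come from GFN2-xTB. We read an N1-C6 bond order of 0.40 in the transition state and a C6-Br2 bond order of 0.54.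

Which way does the electron density go between the partners? The substrate has given up charge at the saddle point, and the bromomethane has taken up charge at the transition state.

That leaves the height of the barrier. The origin of both geometries and energies is OrbMol v2, a neural network potential. For the energy, the zero is the partners' complex, with gas-phase electronic energy, unless said otherwise. The calculation returns a barrier of 27.6 kcal/mol. The path was traced from one initial conformer. The potential mimics ωB97M-V in def2-TZVPD.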